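Step for these notes: `c1cc2NC(=O)[C@]3(c2cc1Cl)N(CC[C@]13C(CC[N:7](C)C1)=O)C.[CH3:8][Cl:3]>>C1N(C)[C@@]2(C(=O)Nc3ccc(Cl)cc23)[C@]2(C(=O)CC[N+:7](C2)([CH3:8])C)C1.[Cl-:3]`.

First thought on seeing it: the forecaster reasoned that N7 should reach the methyl carbon C8 from behind and push chloride out in one concerted backside displacement. What happens here is an SN2 attack on an alkyl halide by a tertiary amine.

Reading the drawing: N7 is bonded to three carbons in the substrate, one of them a methyl carbon, and it carries no formal charge. In the product it is bonded to four carbons and carries a formal positive charge, with chloride as the separate anion. N7-C8 forms and C8-Cl3 breaks.

The forecaster reasoned that two neutral molecules becoming an ion pair should have to pay for the separation of charge. It thought the tertiary ring amine should be a better donor than a simple small amine. It reasoned that the large framework could spread the developing positive charge and that this should lower the barrier relative to small amines. The forecaster thought the nearby ketone might withdraw some electron density against this. The forecaster concluded that the barrier above the isolated molecules should be lower than for the smallest amines. The forecaster pictured a late transition state. It expected the carbon-chlorine bond to be substantially stretched there. It expected the forming nitrogen-carbon bond to be well developed but somewhat longer than in the product.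

Now the calculation. The neural network potential OrbMol v2 produced both energies and geometries. For the energies, barriers count from the isolated molecules, as gas-phase electronic energy, unless noted.

How high is the step? This step has a barrier that comes to 27.8 kcal/mol. The blind guess of 22.0 kcal/mol for the barrier proved 5.8 kcal/mol too low. The path was traced from one starting conformer.

Next come the bonds at the transition state and on either side of it. Charges and Wiberg bond orders stem from GFN2-xTB. The optimised structure carries an N7-C8 bond order of 0.42 in the transition structure and a C8-Cl3 bond order of 0.50.

Take the new bond, where the computation finds N7-C8 of length 1.52 Å at the path's end and N7-C8 measuring 1.90 Å in the transition state. The guess of 2.00 Å for N7-C8 ended up 0.10 Å too long.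

Over to the breaking bond, which shows C8-Cl3 at 1.79 Å at the path's start and C8-Cl3 measuring 2.34 Å at the transition state. The guess of 2.40 Å for C8-Cl3 ended up 0.06 Å too long. The potential stands in for ωB97M-V in def2-TZVPD.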